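The reaction as drawn is `N[c:6]1[cH:3][cH:7][cH:8][n:1]1[CH3:9]>>N[C@:6]1([CH3:9])[CH:3]=[CH:7][CH:8]=[N:1]1`. In the reactant `[CH3:9][n:1]1[cH:8][cH:7][cH:3][c:6]1N` the five-membered ring carries a methyl group, C9, on the ring nitrogen N1, and an amino group on the adjacent carbon C6. In the product `[CH3:9][C@@:6]1(N)[CH:3]=[CH:7][CH:8]=[N:1]1` that methyl group stands on C6 beside the amino group, and N1 bears no substituent. The methyl group has therefore passed between two neighbouring ring atoms: C9-C6 forms and C9-N1 breaks in the same step. The drawn ring bonds change as well: C3-C6 drops to a single bond, C7-C3 rises to a double bond, C8-C7 drops to a single bond and N1-C8 rises to a double bond.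

The saddle point and the minima on both sides were optimised at B3LYP-D3(BJ)/def2-SVP, and every other level discussed here is a single point on those geometries. Two questions are open. How high is the barrier for this passage, and what does the step cost between its two ends? A third concerns the level itself: how far do these numbers differ from one level to the next?

Energies are given in electronic energy at B3LYP-D3(BJ)/def2-SVP in the gas phase, unless something else is named, and a barrier is counted from the minimum at the reactant end of the path. The passage of the methyl group comes with a 60.5 kcal/mol barrier in electronic energy above the minimum at the reactant end of the path at B3LYP-D3(BJ)/def2-SVP in the gas phase. For the step as a whole, the calculation finds a reaction energy of 16.8 kcal/mol in electronic energy between the minima at the two ends of the path at B3LYP-D3(BJ)/def2-SVP in the gas phase.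

What does the dispersion term contribute to the barrier? At B3LYP-D3(BJ)/def2-SVP, in electronic energy, the D3(BJ) dispersion term moves the barrier, counted from the minimum at the reactant end of the path, by 0.5 kcal/mol, which counts as about the same. Stripped of that term, the step shows a 61.0 kcal/mol barrier in electronic energy above the minimum at the reactant end of the path at B3LYP/def2-SVP//B3LYP-D3(BJ)/def2-SVP in the gas phase. Its counterpart between the two ends is a reaction energy of 17.5 kcal/mol in electronic energy between the minima at the two ends of the path at B3LYP/def2-SVP//B3LYP-D3(BJ)/def2-SVP in the gas phase.

Two further single points remain, and each differs from the level of the geometry in both functional and basis set. The first of them brings a 59.7 kcal/mol barrier in electronic energy above the minimum at the reactant end of the path at M06-2X/def2-TZVP//B3LYP-D3(BJ)/def2-SVP in the gas phase. Beside that barrier stands a reaction energy of 14.7 kcal/mol in electronic energy between the minima at the two ends of the path at M06-2X/def2-TZVP//B3LYP-D3(BJ)/def2-SVP in the gas phase. What shift is that against the level of the geometry? Set against B3LYP-D3(BJ)/def2-SVP, M06-2X/def2-TZVP//B3LYP-D3(BJ)/def2-SVP moves the barrier, counted from the minimum at the reactant end of the path, by 0.8 kcal/mol, which counts as about the same, both in electronic energy in the gas phase.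

The remaining single point brings a 58.7 kcal/mol barrier in electronic energy above the minimum at the reactant end of the path at ωB97M-V/def2-TZVP//B3LYP-D3(BJ)/def2-SVP in the gas phase. The two ends of the step are then separated by a reaction energy of 11.4 kcal/mol in electronic energy between the minima at the two ends of the path at ωB97M-V/def2-TZVP//B3LYP-D3(BJ)/def2-SVP in the gas phase. And the shift here? Set against B3LYP-D3(BJ)/def2-SVP, ωB97M-V/def2-TZVP//B3LYP-D3(BJ)/def2-SVP lowers the barrier, counted from the minimum at the reactant end of the path, by 1.8 kcal/mol, both in electronic energy in the gas phase.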